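On seeing the two structures, the forecaster thought of a linear dipole adding across a double bond to close a ring. The drawn reaction is `C[N-:3][N+:9]#[C:7]C(F)(F)F.C[Se][CH:1]=[CH2:8]>>C[Se][C@@H:1]1[C:7](C(F)(F)F)=[N:9][N:3](C)[CH2:8]1`. To name the molecules: partner A is `C[N-:3][N+:9]#[C:7]C(F)(F)F`, which bears N3, C7 and N9, and partner B is `[CH2:8]=[CH:1][Se]C`, which bears C1 and C8. In partner A the nitrogen N3 bears a methyl group and the carbon C7 bears the trifluoromethyl group. In partner B the carbon C1 bears the methylselanyl group, and C8 is the methylene end.

What has to change can be read off the drawing. C7-C1 forms and N3-C8 forms, so a five-membered ring with two nitrogen atoms closes. C1-C8 drops to a single bond, and C7-N9 drops from a triple to a double bond. The product is `C[Se][C@H]1CN(C)N=C1C(F)(F)F`.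

How high would the barrier be? The forecaster reasoned that the trifluoromethyl group makes the dipole the electrophile and that the selenium lone pair makes the alkene the nucleophile. It reasoned that the best sites for such a pairing would be C7 and C8. The forecaster judged the pairing of C7 with C1 to be the mismatched one, since C1 carries the methylselanyl group. It therefore expected a barrier above that of a well matched addition, and it expected a further cost for ordering two molecules into one transition state.

How long would the new bonds be at the saddle point? The forecaster expected C7-C1 to be the more advanced of the two, because it thought that the dipole carbon carries the accepting orbital. N3-C8 was expected to stay somewhat longer. Both bonds should still be long in the forecaster's view, and the alkene should be changed only in part, so it guessed a central transition state.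

Now the optimised saddle point, where the reacting atoms form a ring of five. It has a single imaginary frequency of 306i cm-1, and within that mode C7-C1 makes up 51% of the stretching of the two forming bonds in the imaginary mode.

The carbon-carbon contact comes next: the geometry shows C7-C1 at 2.36 Å at the transition state. The forecast of 2.22 Å for C7-C1 is 0.14 Å shorter than the calculated value and counts as a hit. In the finished ring the same pair of atoms stands as C7-C1 at 1.51 Å at the product end of the path.

For the carbon-nitrogen contact the structure has N3-C8 at 2.37 Å at the transition state. On this second distance, the forecast of 2.42 Å for N3-C8 is 0.05 Å longer than the calculated value and counts as a hit.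

How far have the bonds come? A word on terms: by bond order is meant the Wiberg bond order in the IAO basis, by charge the IAO charge, at B3LYP-D3(BJ)/def2-SVP. By that count, the bond order of C7-C1 at the transition state, 0.24, and that of N3-C8, 0.23, are about the same. The alkene keeps a C1-C8 bond order of 1.68 at the transition state. For the new bonds, on average the two forming bonds stand at 23% of their change in bond order. As to where the saddle point lies on the path, the blind forecast that the transition state would be central does not hold: the transition state is early.

What does it cost to get there? The convention for the energies: barriers are counted from the complex of the two partners; unless something else is named they are given in free energy (low modes after Grimme, 1 M), in the gas phase, at ωB97M-V/def2-TZVP//B3LYP-D3(BJ)/def2-SVP. Splitting the electronic barrier into parts, the 11.4 kcal/mol of electronic energy to distort partner A, the 5.0 kcal/mol of electronic energy to distort partner B and the electronic interaction energy of -13.7 kcal/mol between them add up to the barrier of 2.7 kcal/mol in electronic energy above the separated molecules at B3LYP-D3(BJ)/def2-SVP in the gas phase. The ring closure ends with a reaction energy of -62.7 kcal/mol in free energy (low modes after Grimme, 1 M) between the minima at the two ends of the path at ωB97M-V/def2-TZVP//B3LYP-D3(BJ)/def2-SVP in the gas phase. The climb itself comes out as a 13.2 kcal/mol barrier in free energy (low modes after Grimme, 1 M) above the complex of the two partners at ωB97M-V/def2-TZVP//B3LYP-D3(BJ)/def2-SVP in the gas phase. The blind forecast of 23.0 kcal/mol for the barrier in free energy (low modes after Grimme, 1 M) above the complex of the two partners at ωB97M-V/def2-TZVP//B3LYP-D3(BJ)/def2-SVP in the gas phase lies 9.8 kcal/mol over the calculated value.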